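`[Au+:2]<-1(<-[C:3](#[C:5]1C)c1cc(C(/C=C/c2c(c3ccoc3c(c2)OC)OC)=O)ccc1[NH2:4])<-[C:1]1N(C(C)=C(N1C)C)C`

Your organic partner is an aryl alkyne, bound side-on to gold through C3 and C5. C5 carries a methyl group, and the ring carbon beside the one that bears C3 carries the amino nitrogen N4. A ketone on that same ring leads through an alkene to a benzofuran with methoxy groups. Here is the step: `[Au+:2]<-1(<-[C:3](#[C:5]1C)c1cc(C(/C=C/c2c(c3ccoc3c(c2)OC)OC)=O)ccc1[NH2:4])<-[C:1]1N(C(C)=C(N1C)C)C>>[Au:2]([C:3]1c2c(ccc(c2)C(=O)/C=C/c2c(c3c(occ3)c(c2)OC)OC)[NH2+:4][C:5]=1C)<-[C:1]1N(C(C)=C(N1C)C)C`

The step is the attack of an ortho heteroatom on an aryl alkyne bound to gold. An arrow in the drawing marks a ligand atom that lends electrons to the metal, and arrows from neighbouring carbons stand for one side-on hold. The origin of both geometries and energies is OrbMol v2, a neural network potential.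

What sits on the metal? The ligands on Au2 at the start include a tetramethyl imidazolylidene carbene. Which atoms move? In the drawing C5-N4 forms while Au2-C5 breaks. Now read the end of the drawing. Au2 sits on C3 alone, and C3 and C5 belong to a new ring with N4 and a pair of aryl carbons, an indole frame. N4 keeps its hydrogens there. The drawing puts the plus sign on gold at the start and on N4 at the end. The ketone, the alkene and the benzofuran stand unchanged, and the carbene carbon C1 stays on Au2.

The drawing leaves questions open. How much of the new bond has formed at the saddle point? At the saddle point C5-N4 is 2.31 Å, at the end 1.52 Å. Has gold let go of C5 by then? At the saddle point Au2-C5 stands at 2.75 Å; it is 2.27 Å at the start and 3.06 Å at the end. What happens on the gold side at C3? At the saddle point Au2-C3 is 2.09 Å; it is 2.24 Å at the start and 2.05 Å at the end. And what of the alkyne carbons themselves? At the transition state C3-C5 reads 1.26 Å; it is 1.23 Å at the start and 1.33 Å at the end. How does the metal swing round on C3? At the start the angle Au2-C3-C5 is 76°, at the saddle point 108°, at the end 128°. What angle do C1 and C3 make at gold? At the transition state the angle C1-Au2-C3 is 173°, at the end 178°.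

Now turn to the energies. OrbMol v2 approximates ωB97M-V/def2-TZVPD; a small network trained at that level on similar steps corrected its electronic energies. The system bears one positive charge in all, and no counterion was included. Counting starts at the first minimum, with gas-phase electronic energy. The step takes a climb of 17.2 kcal/mol to the saddle point. A single starting conformer lies behind the barrier. The end sits behind a barrier of 19.7 kcal/mol for the way back. The end lies 2.5 kcal/mol below the start. The electronic energies hold no zero-point energy. Just this one step of the cycle was computed.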